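Which bonds have to be made and broken, by atom label, in `COC(=O)c1ccccc1-[c:8]1[n:6][n:3][n:7](C)[n:5]1>>COC(=O)c1ccccc1[C:8]#[N+:5][N-:7]C.[N:6]#[N:3]`?

As drawn, from left to right, this step is a loss of dinitrogen from a 2,5-disubstituted tetrazole to a nitrile imine.

Two bonds break: C8-N6 and N7-N3. No pair of atoms that starts out unbonded ends up bonded, and the two remaining changes fall on bonds already present, C8-N5 and N3-N6.

The reactant `COC(=O)c1ccccc1-[c:8]1[n:6][n:3][n:7](C)[n:5]1` is a single molecule with no formal charges. Its benzene ring carries two groups on neighbouring ring carbons: a methyl ester and the tetrazole. The tetrazole is a five-membered ring that runs C8, N6, N3, N7, N5 and back to C8. C8 is its one carbon and holds the benzene ring. N7 holds a methyl group. N3, N5 and N6 carry no substituent at all.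

Note for later: four of the five ring bonds are involved, and the fifth, joining N7 to N5, stays in place. The two bonds that break lie on either side of the neighbouring pair N6 and N3. Cutting them opens the ring and separates it into two parts: N6 with N3 on one side, and C8, N5 and N7 on the other. The ester group and the benzene ring have no bond changing anywhere in them as drawn.

The larger product is `C[N-:7][N+:5]#[C:8]c1ccccc1C(=O)OC`, an open chain where the ring stood. New in it are the triple bond C8-N5, a formal positive charge on N5 and a formal negative charge on N7, which still holds its methyl group. C8 now bears the benzene ring and that triple bond. The other product is `[N:6]#[N:3]`, dinitrogen, with N3-N6 as its triple bond.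

Counted from the reactant at its lowest located minimum; in this class one molecule passes through the saddle point; all at B3LYP-D3(BJ)/def2-SVP, geometries and harmonic frequencies too, as an ideal gas at 298.15 K and 1 atm.

A Gibbs free energy of activation adds to the electronic barrier the changes in zero-point energy, thermal enthalpy and, times minus the temperature, entropy.

A correction of -4.7 kcal/mol leads from 43.1 kcal/mol in electronic energy to 38.4 kcal/mol in free energy.

The entropy term alone comes to -1.7 kcal/mol: a single molecule keeps its translation and nearly all its rotation on the way to the saddle point.

Over 197 counted reactions of the class: a median of -4.7 kcal/mol, -5.0 kcal/mol to -4.1 kcal/mol for four in five; here it lies inside that range.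

What to try on a further reaction of the class: take off 4.7 kcal/mol, allow a margin of 0.6 kcal/mol; at least four cases in five stayed inside that.

43.1 kcal/mol less 4.7 kcal/mol leaves 38.4 kcal/mol; computed: 38.4 kcal/mol; the gap, 0.0 kcal/mol, lies inside the margin.

How often such an estimate holds was counted on some computed cases of the class; for further cases it may hold less often.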